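What changes in the step `N#CC[C:4](COC/[CH:1]=[CH:7]/[CH:6]=[CH2:3])=[CH2:5]>>N#CC[C@:4]12COC[C@H:1]1[CH:7]=[CH:6][CH2:3][CH2:5]2`, and what do two kinds of calculation give for its barrier? The reactant `[CH2:3]=[CH:6]/[CH:7]=[CH:1]/COC[C:4](=[CH2:5])CC#N` is one open chain with an unsaturated unit at each end of an ether link. C4 carries a cyanomethyl group and a methylene group that leads to the ether oxygen, and it is double-bonded to C5, a bare methylene end with two hydrogens. C1 carries one hydrogen and the other methylene group of the ether link. C1 is double-bonded to C7, C7 is single-bonded to C6, and C6 is double-bonded to C3, a second methylene end. C7 and C6 each bear one hydrogen. The step drawn here, read from left to right, is an intramolecular Diels-Alder reaction. The four carbons C1, C7, C6 and C3 make up the conjugated diene, and C4-C5 is the alkene that meets it. Three atoms, methylene, oxygen and methylene, link C1 to C4 in the reactant. Two bonds form: C3-C5 joins the two methylene ends, and C1-C4 joins the two carbons that carry the ether link. C3-C6 drops to a single bond, C7-C1 drops to a single bond and C5-C4 drops to a single bond, while C6-C7 rises to a double bond. The cyano group and the ether oxygen stand outside the bonds that change. The product `N#CC[C@@:4]12[CH2:5][CH2:3][CH:6]=[CH:7][C@@H:1]1COC2` has two new rings that share the C1-C4 bond: a six-membered carbocycle with its double bond at C6-C7, and a five-membered ring that holds the oxygen. C4 is now a quaternary carbon bearing the cyanomethyl group, and C1 bears one hydrogen. Gas phase, electronic energies, barriers from the reactant at its lowest located minimum; the geometries come from B3LYP-D3(BJ)/def2-SVP. From B3LYP/def2-SVP to B3LYP-D3(BJ)/def2-SVP this step's barrier goes from 28.2 kcal/mol to 21.5 kcal/mol: by -6.7 kcal/mol. Among the 329 steps of its class computed alike the median move is -7.3 kcal/mol; between -9.0 kcal/mol and -4.6 kcal/mol lie eight of ten: this step lies inside that span. A next step of this class computed alike: its barrier at B3LYP/def2-SVP plus the class's median, give or take 2.7 kcal/mol, is what to expect at B3LYP-D3(BJ)/def2-SVP: it held in eight of ten or more of these steps. Held against this step: the sum, 20.9 kcal/mol, lies 0.6 kcal/mol from the barrier at B3LYP-D3(BJ)/def2-SVP, 21.5 kcal/mol: inside the allowance.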